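Which bonds have to be made and which broken in `CC(C)/[CH:3]=[S+:1]/[O-:6].C[CH:2]=[CH2:9]>>CC(C)[C@H:3]1[S:1][O:6][CH2:9][C@@H:2]1C`?

As drawn, from left to right, this step is a 1,3-dipolar cycloaddition of a sulfine (a thiocarbonyl oxide) to an alkene.

Two bonds have to be made: C3-C2 forms, and O6-C9 forms. Nothing is broken outright as drawn: C3-S1 drops to a single bond, and C2-C9 drops to a single bond. The link between S1 and O6 is drawn as a single bond on each side of the arrow.

What does the first molecule bring? In the sulfine `CC(C)/[CH:3]=[S+:1]/[O-:6]`, C3 carries a hydrogen and an isopropyl group and is joined by a double bond to S1, which in turn carries O6. S1 bears a formal plus charge and O6 a formal minus charge. The double bond is drawn with the isopropyl group and O6 on opposite sides.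

What does the second molecule bring? The alkene `[CH2:9]=[CH:2]C` has two different ends: C2 carries a methyl group and a hydrogen, and C9 is the methylene end, with two hydrogens.

Which end meets which? As drawn, C2, the end with the methyl group, joins the carbon C3 of the sulfine, and the methylene end C9 joins the oxygen O6. At the saddle point the reacting atoms form a ring of five atoms, and the shape is exo.

What is new in `CC(C)[C@H:3]1[S:1][O:6][CH2:9][C@@H:2]1C`? It has a five-membered ring with sulfur and oxygen as neighbours and no formal charge. C3 and C2 are now stereocentres, each drawn with a defined configuration.

Counted from the separated molecules: electronic energies, gas phase, geometries from B3LYP-D3(BJ)/def2-SVP throughout. This step's barrier reads 11.6 kcal/mol at B3LYP-D3(BJ)/def2-SVP and 19.9 kcal/mol at B3LYP-D3(BJ)/def2-TZVP, a move by +8.3 kcal/mol. Of its class 423 steps are computed alike: for them that move has a median of +9.3 kcal/mol, and eight of ten lie between +7.8 kcal/mol and +11.0 kcal/mol: this step lies inside that span. In eight of ten or more of these steps the class's median, added to the barrier at B3LYP-D3(BJ)/def2-SVP, gave the barrier at B3LYP-D3(BJ)/def2-TZVP to within 1.7 kcal/mol: on a next step of the class computed alike allow for that much. This step's own sum, 20.9 kcal/mol, misses its barrier at B3LYP-D3(BJ)/def2-TZVP by 1.0 kcal/mol: within the allowance.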